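In `CC(C)[C:6]1=[CH:5]CCC[C@H:3]1[N:4]=[N+:2]=[N-:1]>>CC(C)[C:6]1=[CH:3]CCC[C@@H:5]1[N:1]=[N+:2]=[N-:4]`, the bond N1-C5 forms and the bond N4-C3 breaks. Around these two changes the carbon frame changes as well: C3-C6 rises to a double bond and C6-C5 drops to a single bond. On the left N4 sits on C3, on the right N1 sits on C5, and N2 stands between N1 and N4 on both sides of the arrow. C3 and C5 are the two ring neighbours of C6, which carries the isopropyl group in a ring of six carbons.

As drawn, from left to right, this step is a [3,3]-sigmatropic shift of an allylic azide (Winstein rearrangement). The two sides of this step are mirror images of one molecule, which a drawing without stereo marks does not show: the step is degenerate.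

Several things are open. How high is the saddle point between the two sides? From where is that height counted? What becomes of the number at other levels and in a continuum medium? And where does the step end?

The height comes first, and a height needs a convention: barriers are counted from the reactant at its lowest located minimum; unless something else is named they are given in electronic energy, in the gas phase, at ωB97M-V/def2-TZVP//B3LYP-D3(BJ)/def2-SVP. For this saddle point the calculation arrives at a barrier in electronic energy above the reactant at its lowest located minimum at ωB97M-V/def2-TZVP//B3LYP-D3(BJ)/def2-SVP in the gas phase that comes to 26.6 kcal/mol.

From where can the climb be counted? The minimum reached by tracing the path back from the saddle point is a starting point of its own. From there the calculation has a barrier in electronic energy above the minimum at the reactant end of the path at ωB97M-V/def2-TZVP//B3LYP-D3(BJ)/def2-SVP in the gas phase that comes to 26.6 kcal/mol.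

What happens when the structures stay as they are and only the energy method changes? With the saddle point and the minima on both sides kept as optimised at B3LYP-D3(BJ)/def2-SVP, the barrier in electronic energy above the reactant at its lowest located minimum in the gas phase comes to 23.8 kcal/mol at B3LYP-D3(BJ)/def2-SVP, 21.0 kcal/mol at B3LYP-D3(BJ)/6-31G(d), 27.3 kcal/mol at PBE0-D3(BJ)/def2-SVP, 28.5 kcal/mol at ωB97X-D/def2-TZVP and 26.6 kcal/mol at ωB97M-V/def2-TZVP.

Each of these can be set against the level of the geometries themselves. Taking one change, in electronic energy in the gas phase, the change from B3LYP-D3(BJ)/def2-SVP to B3LYP-D3(BJ)/6-31G(d)//B3LYP-D3(BJ)/def2-SVP lowers the barrier, counted from the reactant at its lowest located minimum, by 2.8 kcal/mol. Next, in electronic energy in the gas phase, the change from B3LYP-D3(BJ)/def2-SVP to PBE0-D3(BJ)/def2-SVP//B3LYP-D3(BJ)/def2-SVP raises the barrier, counted from the reactant at its lowest located minimum, by 3.5 kcal/mol. And for a third change, in electronic energy in the gas phase, the change from B3LYP-D3(BJ)/def2-SVP to ωB97X-D/def2-TZVP//B3LYP-D3(BJ)/def2-SVP raises the barrier, counted from the reactant at its lowest located minimum, by 4.7 kcal/mol.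

What does a continuum medium do to the same saddle point? The calculation treats two media, each with two models. Starting with one medium, going from the gas phase to a conductor-like polarizable continuum model of toluene at B3LYP-D3(BJ)/def2-SVP, in electronic energy, lowers the barrier, counted from the reactant at its lowest located minimum, by 1.2 kcal/mol. With its second model, going from the gas phase to the SMD (solvation model based on density) continuum model of toluene at B3LYP-D3(BJ)/def2-SVP, in electronic energy, lowers the barrier, counted from the reactant at its lowest located minimum, by 1.4 kcal/mol. Turning to the other medium, going from the gas phase to a conductor-like polarizable continuum model of acetonitrile at B3LYP-D3(BJ)/def2-SVP, in electronic energy, lowers the barrier, counted from the reactant at its lowest located minimum, by 2.3 kcal/mol. With its second model, going from the gas phase to the SMD (solvation model based on density) continuum model of acetonitrile at B3LYP-D3(BJ)/def2-SVP, in electronic energy, lowers the barrier, counted from the reactant at its lowest located minimum, by 2.7 kcal/mol.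

Where does the step lead, with the azide now on C5?

The step has a reaction energy of 0.5 kcal/mol in electronic energy between the minima at the two ends of the path at B3LYP-D3(BJ)/def2-SVP in the gas phase. It also has a reaction energy of 0.4 kcal/mol in electronic energy between the minima at the two ends of the path at ωB97M-V/def2-TZVP//B3LYP-D3(BJ)/def2-SVP in the gas phase.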